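`CC(C)(F)[C:7]#[CH:1].C[BH:6]C>>CC(C)(F)/[CH:7]=[CH:1]/[B:6](C)C` and `CC(C)(C1CC1)[C:7]#[CH:1].C[BH:6]C>>CC(C)(C1CC1)/[CH:7]=[CH:1]/[B:6](C)C`

The pair shown is made of two reactions of a single class: each time, from left to right as drawn, a hydroboration of an alkyne by a free monomeric borane, boron and hydrogen adding to one side over four centres.

Same in both: the left-hand side holds two molecules, the borane with two methyl groups and H6 on B6, and a terminal alkyne, C1 at the open end with its hydrogen, C7 joined to a quaternary carbon that carries two methyl groups. The right-hand side holds one molecule, an alkenyl borane. Bonds to note, for both: C1-B6 and C7-H6 are new on the right-hand side, and B6-H6 is gone. C1-C7 is drawn triple on the left-hand side and double on the right-hand side, with B6 and the quaternary carbon on opposite sides of that double bond. The one changed group stands on the quaternary carbon: in the fluoro member a fluorine atom, in the cyclopropyl member a three-membered carbon ring bonded through one ring carbon. Position, on both sides: further off, with the quaternary carbon between the group and C7, two bonds from C7.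

Neither the level nor the medium changes: each number is a reaction energy at B3LYP-D3(BJ)/def2-SVP in the gas phase; both reaction energies are defined alike: the difference between the separate, relaxed molecules of the two sides, with the left-hand side subtracted; neither kind of energy has structures of its own: structures and harmonic frequencies are those of B3LYP-D3(BJ)/def2-SVP; which member has the lower, that is the more negative, reaction energy is said only for differences above 1.0 kcal/mol; each free energy is that of ideal gases at 1 atm and 298.15 K; where two molecules become one, the free motion of two is traded for vibration in one, and the entropy so lost puts the reaction energy in free energy above the electronic one.

In electronic energy the fluoro member shows a reaction energy of -57.5 kcal/mol, the cyclopropyl member one of -53.0 kcal/mol: a difference of 4.5 kcal/mol, and the fluoro member lies lower.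

Taken in free energy, the reaction energy is -42.3 kcal/mol in the fluoro member's case and -37.7 kcal/mol in the cyclopropyl member's; the difference comes to 4.6 kcal/mol, and the lower value belongs to the fluoro member.

On paper, the cyclopropyl member's reaction forwards and the fluoro member's backwards add up to an exchange, whose energy is the cyclopropyl member's reaction energy less the fluoro member's.

The shifts from electronic energy to free energy are +15.2 kcal/mol (the fluoro member) and +15.3 kcal/mol (the cyclopropyl member); with its sign, the difference is +4.5 kcal/mol before and +4.6 kcal/mol after the change, 0.1 kcal/mol apart.

Within the class (90 counted pairs from 68 reactions), signs aside, the median is 15.7 kcal/mol for a reaction energy's shift and 0.4 kcal/mol for a difference's change, and 0.8 kcal/mol bounds the change in eight pairs out of ten; 57 pairs can be ranked in electronic energy, and in free energy the ranking is unchanged in 54, reversed in none and lost, as too close, in 3; the pairs counted for the class include this pair.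

On a further pair from this class, take the difference as it stands in electronic energy and use that value in free energy: eight pairs out of ten stay within 0.8 kcal/mol; the lower member stays the lower in 54 of 57 pairs that can be ranked; a difference changes by 0.4 kcal/mol in the median, a reaction energy on its own shifts by 15.7 kcal/mol: at least twice as much; what is measured is the change of the kind of energy, not the error of the harmonic treatment.

This pair: a change of 0.1 kcal/mol in the difference, within the 0.8 kcal/mol that covers eight pairs in ten; the fluoro member stays the lower member, in electronic energy and in free energy.

How often such an estimate holds was counted on some computed cases of the class; for further cases it may hold less often.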